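Here is the step as drawn: `COC(OC)[C@H]1CC/[C:5](=[O+:4]/[O-:9])[CH2:8]C1>>COC(OC)[C@H]1CC[C:5]([O:4][OH:9])=[CH:8]C1` A ring of six carbons carries a side carbon with two methoxy groups. That side carbon stands on the ring atom opposite C5, and neither methoxy oxygen is bonded to a reacting atom. The action sits at the other end of the ring. C5 is double-bonded to O4, which bears the formal positive charge, and O4 holds O9, which bears the formal negative charge. Next to C5 is C8, a ring methylene carbon that holds H8.

As drawn, from left to right, this step is a 1,4-shift of a hydrogen from the syn alkyl group of a carbonyl oxide to its end oxygen.

Reading across the arrow, H8-O9 forms and H8-C8 breaks. C8-C5 rises to a double bond, and C5-O4 drops to a single bond. The product carries no formal charges.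

That leaves several things to ask. Where does H8 stand at the saddle point? Which of its two bonds has come further? Which way does charge move as it crosses? Is there any stop along the way? And how high is the climb?

The saddle point has a single imaginary frequency of 1550i cm-1, and the optimised structure there has H8-O9 at 1.38 Å and H8-C8 at 1.34 Å at the transition state. For scale, the path starts with an H8-C8 distance of 1.10 Å at the reactant end of the path and ends with an H8-O9 distance of 0.97 Å at the product end of the path.

To judge progress, a definition helps: by bond order is meant the Wiberg bond order in the IAO basis, by charge the IAO charge, at B3LYP-D3(BJ)/def2-SVP. H8-O9 has made 41% of its change in bond order at the transition state, and H8-C8 has made 45% of its change in bond order. At the transition state, H8-C8 and H8-O9 are about equally far along. In the ring, the saddle point has C8-C5 with a bond order of 1.31 at the transition state and C5-O4 with a bond order of 1.32. This is a central transition state, and the path has a single stage.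

Now the charge. H8 starts with 0.18 e on H8 at the reactant end of the path and then carries 0.24 e on H8 at the transition state. O9 starts with -0.46 e on O9 at the reactant end of the path and then carries -0.40 e on O9 at the transition state.

Now for the cost of the step. What follows is electronic energy at ωB97M-V/def2-TZVP on geometries from B3LYP-D3(BJ)/def2-SVP in the gas phase, with each barrier counted from the reactant at its lowest located minimum, wherever nothing else is named. The calculation gives a 15.2 kcal/mol barrier above the reactant at its lowest located minimum, in electronic energy at ωB97M-V/def2-TZVP//B3LYP-D3(BJ)/def2-SVP in the gas phase.

A synthetic chemist also asks about the choice of solvent. With the polar medium, the barrier, counted from the reactant at its lowest located minimum, rises by 2.7 kcal/mol on the way from the gas phase into the SMD (solvation model based on density) continuum model of acetonitrile, at B3LYP-D3(BJ)/def2-SVP, in electronic energy. With the other medium, the barrier, counted from the reactant at its lowest located minimum, rises by 1.2 kcal/mol on the way from the gas phase into the SMD (solvation model based on density) continuum model of toluene, at B3LYP-D3(BJ)/def2-SVP, in electronic energy.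

The step closes with a reaction energy that comes to -20.6 kcal/mol between the reactant and the product, each at its lowest located minimum, in electronic energy at ωB97M-V/def2-TZVP//B3LYP-D3(BJ)/def2-SVP in the gas phase.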